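Three bonds are at stake in `C[C:5]#[CH:2].COC(OC)[S:4][OH:3]>>COC(OC)[S@@:4]([C:5](C)=[CH2:2])=[O:3]`: C2-H3 and C5-S4 have to form, and O3-H3 has to break. The step drawn here, read from left to right, is a syn addition of a sulfenic acid to an alkyne over five centres, giving the vinyl sulfoxide. Reading the drawing atom by atom, the hydrogen H3 starts on O3 and ends up on C2, the alkyne carbon at the chain end. S4 ends up bonded to C5, the alkyne carbon that carries the methyl group. O3 stays on S4 as the sulfoxide oxygen, and S4 keeps the carbon with its two methoxy groups.

The saddle point and the minima on both sides were optimised at B3LYP-D3(BJ)/def2-SVP, and every further level below is a single point on those structures. Two things are open for anyone who wants to use this step. How high is the climb from the two starting molecules to the saddle point? And how far apart do the figures lie from one level to the next, with the structures left as they are?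

The setting, unless another is named: electronic energy, B3LYP-D3(BJ)/def2-SVP, the gas phase, with a barrier measured from the separated molecules. Here the calculation gives a barrier of 8.0 kcal/mol in electronic energy above the separated molecules at B3LYP-D3(BJ)/def2-SVP in the gas phase. Between the two ends of the step it finds a reaction energy of -26.2 kcal/mol in electronic energy between the separate, relaxed molecules of the two sides at B3LYP-D3(BJ)/def2-SVP in the gas phase.

Now keep the structures and take another level. The same saddle point now comes with a barrier of 8.4 kcal/mol in electronic energy above the separated molecules at PBE0-D3(BJ)/def2-TZVP//B3LYP-D3(BJ)/def2-SVP in the gas phase. For the two ends of the step there is a reaction energy of -34.4 kcal/mol in electronic energy between the separate, relaxed molecules of the two sides at PBE0-D3(BJ)/def2-TZVP//B3LYP-D3(BJ)/def2-SVP in the gas phase. From B3LYP-D3(BJ)/def2-SVP to PBE0-D3(BJ)/def2-TZVP//B3LYP-D3(BJ)/def2-SVP the barrier, counted from the separated molecules, moves by 0.4 kcal/mol: the two values count as about the same; both barriers are in electronic energy in the gas phase.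

The next two levels differ in basis set and are best read as a pair. The saddle point here carries a barrier of 13.7 kcal/mol in electronic energy above the separated molecules at M06-2X/6-31G(d)//B3LYP-D3(BJ)/def2-SVP in the gas phase. The two ends of the step are separated by a reaction energy of -25.3 kcal/mol in electronic energy between the separate, relaxed molecules of the two sides at M06-2X/6-31G(d)//B3LYP-D3(BJ)/def2-SVP in the gas phase. From B3LYP-D3(BJ)/def2-SVP to M06-2X/6-31G(d)//B3LYP-D3(BJ)/def2-SVP the barrier, counted from the separated molecules, rises by 5.7 kcal/mol; both barriers are in electronic energy in the gas phase. The second of the pair returns a barrier of 17.7 kcal/mol in electronic energy above the separated molecules at M06-2X/6-311+G(d,p)//B3LYP-D3(BJ)/def2-SVP in the gas phase. Its counterpart for the whole step is a reaction energy of -18.7 kcal/mol in electronic energy between the separate, relaxed molecules of the two sides at M06-2X/6-311+G(d,p)//B3LYP-D3(BJ)/def2-SVP in the gas phase. From B3LYP-D3(BJ)/def2-SVP to M06-2X/6-311+G(d,p)//B3LYP-D3(BJ)/def2-SVP the barrier, counted from the separated molecules, rises by 9.7 kcal/mol; both barriers are in electronic energy in the gas phase.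

Two levels remain. The computed climb on the first of them is a barrier of 17.7 kcal/mol in electronic energy above the separated molecules at ωB97X-D/6-311+G(d,p)//B3LYP-D3(BJ)/def2-SVP in the gas phase. The whole step then stands at a reaction energy of -22.0 kcal/mol in electronic energy between the separate, relaxed molecules of the two sides at ωB97X-D/6-311+G(d,p)//B3LYP-D3(BJ)/def2-SVP in the gas phase. From B3LYP-D3(BJ)/def2-SVP to ωB97X-D/6-311+G(d,p)//B3LYP-D3(BJ)/def2-SVP the barrier, counted from the separated molecules, rises by 9.7 kcal/mol; both barriers are in electronic energy in the gas phase. The last single point yields a barrier of 15.6 kcal/mol in electronic energy above the separated molecules at ωB97M-V/def2-TZVP//B3LYP-D3(BJ)/def2-SVP in the gas phase. For the two ends of the step it yields a reaction energy of -27.9 kcal/mol in electronic energy between the separate, relaxed molecules of the two sides at ωB97M-V/def2-TZVP//B3LYP-D3(BJ)/def2-SVP in the gas phase. From B3LYP-D3(BJ)/def2-SVP to ωB97M-V/def2-TZVP//B3LYP-D3(BJ)/def2-SVP the barrier, counted from the separated molecules, rises by 7.6 kcal/mol; both barriers are in electronic energy in the gas phase.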